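The bonds to be made and broken are read from the two labelled sides of the step, `C[C:5]1(C)[O:9][CH:3]=[C:7]1c1ccco1>>C[C:5](C)=[C:7](c1ccco1)[CH:3]=[O:9]`. As drawn, from left to right, this step is a four-electron ring opening of a 2H-oxete. On the reactant side stands a neutral four-membered ring built from O9, C3, C7 and C5, with a double bond between C3 and C7. On the product side stands one open-chain molecule, an isomer of the reactant: an aldehyde with C3 as its carbonyl carbon and O9 as its carbonyl oxygen. One sigma bond is gone from the drawing: O9-C5 breaks, and O9 and C5 share no bond in the product. No pair of atoms that was apart in the reactant is joined in the product, and the other changes concern the order of bonds drawn on both sides. O9-C3 rises to a double bond, which is the carbonyl group of the aldehyde. C7-C5 rises to a double bond, and C3-C7 drops to a single bond. C5 is the ring carbon that carries two methyl groups. C7 carries a furyl group, attached through the furan carbon next to the furan oxygen. C3 carries a single hydrogen, which becomes the aldehyde hydrogen. A reaction energy here is the product side's energy less the reactant side's, taken between the reactant and the product, each at its lowest located minimum; the class is one in which one molecule becomes another; geometries, harmonic frequencies and energies are all computed at B3LYP-D3(BJ)/def2-SVP in the gas phase; each species counts as an ideal gas at 1 atm, 298.15 K. The correction of this step is -1.8 kcal/mol: its reaction energy is -19.8 kcal/mol in electronic energy and -21.6 kcal/mol in free energy. The number of molecules stays the same, so translation and nearly all rotation carry over: the entropy term alone comes to -1.5 kcal/mol; beside the entropy term stands -0.3 kcal/mol of zero-point energy and thermal enthalpy. Leaving the class aside and counting all 14,077 computed steps in which one molecule becomes another, none larger than 26 non-hydrogen atoms, the correction has a median of 0.0 kcal/mol, and four in five lie between -1.7 kcal/mol and +2.8 kcal/mol; without a class to go by, the estimate is the electronic reaction energy itself, give or take 2.8 kcal/mol. Within the class, over 319 counted steps, the correction has its median at -1.3 kcal/mol; -2.0 kcal/mol to -0.7 kcal/mol holds four of five; this step lies inside that range. For a further step of the class: take 1.3 kcal/mol off its electronic reaction energy to obtain the one in free energy; margin 0.7 kcal/mol, as far as that range reaches from the median; the two margins come from how far the corrections scatter; the error of the level itself is in neither. This step by the coarser rule: -19.8 kcal/mol unchanged, against -21.6 kcal/mol from the calculation, a gap of 1.8 kcal/mol, inside that rule's margin of 2.8 kcal/mol. With the class's median instead, -19.8 kcal/mol less 1.3 kcal/mol makes -21.1 kcal/mol, 0.5 kcal/mol away from the computed -21.6 kcal/mol, inside the class's margin of 0.7 kcal/mol; here the class's rule comes nearer.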